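What is the barrier of this step, and which numbers can its one saddle point carry? In the reactant `CC[C@@H:4]([CH2:6]C=O)[N+:7](C)(C)[O-:3]`, C4 carries an ethyl group and N7. N7 bears two methyl groups and O3, with a positive formal charge on N7 and a negative one on O3. C6 stands next to C4 and carries H6 and the aldehyde group. The reaction as drawn is `CC[C@@H:4]([CH2:6]C=O)[N+:7](C)(C)[O-:3]>>CC/[CH:4]=[CH:6]/C=O.C[N:7](C)[OH:3]`. The step drawn here, read from left to right, is a Cope elimination. H6-O3 forms, H6-C6 breaks, C4-N7 breaks, and C6-C4 rises to a double bond.

The forecaster reasoned that the partial loss of the strong C4-N7 bond would set the basic height of the barrier. It reasoned that the aldehyde group would acidify H6 and spread the charge developing on C6 onto the carbonyl oxygen. The new double bond should already be partly conjugated with the aldehyde at the transition state, and that should lower the barrier further. The forecaster argued that a carbon-nitrogen bond and a carbon-hydrogen bond would be traded for a pi bond and an oxygen-hydrogen bond. It expected relief of charge separation in the hydroxylamine and stabilisation of the conjugated enal. It expected the change in electronic energy to be uphill.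

Unless something else is named, barriers are counted from the reactant at its lowest located minimum and given in electronic energy, in the gas phase, at ωB97M-V/def2-TZVP//B3LYP-D3(BJ)/def2-SVP. The calculation finds a 10.5 kcal/mol barrier above the reactant at its lowest located minimum, in electronic energy at ωB97M-V/def2-TZVP//B3LYP-D3(BJ)/def2-SVP in the gas phase. For the height of this climb, the blind forecast of 24.0 kcal/mol for the barrier in electronic energy above the reactant at its lowest located minimum at ωB97M-V/def2-TZVP//B3LYP-D3(BJ)/def2-SVP in the gas phase lies 13.5 kcal/mol over the calculated value.

The next kind of energy brings a 7.1 kcal/mol barrier above the reactant at its lowest located minimum, in electronic energy with zero-point energy at ωB97M-V/def2-TZVP//B3LYP-D3(BJ)/def2-SVP in the gas phase. Enthalpy comes to a 7.1 kcal/mol barrier above the reactant at its lowest located minimum, in enthalpy at ωB97M-V/def2-TZVP//B3LYP-D3(BJ)/def2-SVP in the gas phase. The free energy of activation is the free energy of the saddle point minus that of the reactant, the quantity that governs the rate of the step. On this scale the saddle point stands at a 7.0 kcal/mol barrier above the reactant at its lowest located minimum, in free energy (harmonic, 1 atm) at ωB97M-V/def2-TZVP//B3LYP-D3(BJ)/def2-SVP in the gas phase. The other standard state leads to a 7.0 kcal/mol barrier above the reactant at its lowest located minimum, in free energy (harmonic, 1 M) at ωB97M-V/def2-TZVP//B3LYP-D3(BJ)/def2-SVP in the gas phase.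

Now the geometries stay and the method changes: the barrier in electronic energy above the reactant at its lowest located minimum in the gas phase, always with the saddle point and the minima on both sides as optimised at B3LYP-D3(BJ)/def2-SVP, comes to 6.0 kcal/mol at B3LYP-D3(BJ)/def2-SVP, 7.9 kcal/mol at B3LYP/6-31G(d), 9.0 kcal/mol at B3LYP-D3(BJ)/6-31G(d), 7.1 kcal/mol at ωB97X-D/def2-SVP and 10.5 kcal/mol at ωB97M-V/def2-TZVP.

Continuum media come last: at B3LYP-D3(BJ)/def2-SVP, in electronic energy, the SMD (solvation model based on density) continuum model of toluene in place of the gas phase raises the barrier, counted from the reactant at its lowest located minimum, by 1.7 kcal/mol, and at B3LYP-D3(BJ)/def2-SVP, in electronic energy, the SMD (solvation model based on density) continuum model of acetonitrile in place of the gas phase raises the barrier, counted from the reactant at its lowest located minimum, by 3.6 kcal/mol.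

The path ends with a reaction energy of -0.5 kcal/mol between the minima at the two ends of the path, in electronic energy at ωB97M-V/def2-TZVP//B3LYP-D3(BJ)/def2-SVP in the gas phase. The separated products show a reaction energy of 2.6 kcal/mol between the separate, relaxed molecules of the two sides, in electronic energy at ωB97M-V/def2-TZVP//B3LYP-D3(BJ)/def2-SVP in the gas phase. The blind forecast of 4.0 kcal/mol for the reaction energy in electronic energy between the separate, relaxed molecules of the two sides at ωB97M-V/def2-TZVP//B3LYP-D3(BJ)/def2-SVP in the gas phase lies 1.4 kcal/mol over the calculated value and counts as a hit.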